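Notes to self on the closure of `[H]/[N:9]=[C:5](/N)[CH:6]=[O:4]` to `N[C:5]12[NH:9][CH:6]1[O:4]2`. The forecaster's first thought was that a conjugated open chain would have to be pulled into a bicyclic cage. In the product as drawn, two three-membered rings share the bond between C5 and C6, one ring holding O4 and the other N9. For that, C6-N9 forms and C5-O4 forms, while C6-O4 drops to a single bond and C5-N9 drops to a single bond. The labelled reaction, for later reference, is `[H]/[N:9]=[C:5](/N)[CH:6]=[O:4]>>N[C:5]12[O:4][CH:6]1[NH:9]2`.

The forecaster reasoned that the reactant would give up its conjugation between the amidine part and the carbonyl group, along with the support of the amino group on C5. It reasoned that the amino group could not help at the saddle point. The forecaster argued that a four-centre closure of this kind should be orbitally disfavoured, so the top would have to be reached by distortion alone. From this the forecaster expected a barrier of the size that goes with forbidden closures. It also expected a transition state that looks like the cage, with both new bonds already short. The forecaster thought that C5-O4 would be the shorter of the two, since it judged oxygen to be the smaller atom and the aldehyde carbon to be the more electrophilic partner.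

Now the optimised saddle point. The reacting atoms form a ring of four atoms there, and the structure carries a single imaginary frequency of 386i cm-1. Start with the carbon-nitrogen contact: the geometry has C6-N9 measuring 1.57 Å at the transition state, to be set beside C6-N9 measuring 1.50 Å at the product end of the path. The blind forecast of 1.90 Å for C6-N9 at the transition state came out 0.33 Å too long. The other new bond comes next. Here the calculation finds C5-O4 measuring 1.70 Å, and the cage ends up with C5-O4 measuring 1.49 Å at the product end of the path. On this distance, the blind forecast of 1.80 Å for C5-O4 at the transition state came out 0.10 Å too long, which counts as a hit. The guess that C5-O4 would be the shorter of the two new bonds did not hold, though: at the transition state it is the longer.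

Which of the two stretches carries the motion over the top? In the mode, C5-O4 makes up 91% of the stretching of the two forming bonds in the imaginary mode.

How far have the bonds come in terms of electrons? A convention before anything else: the bond orders are of Wiberg's kind, in the IAO basis and the charges are IAO charges, at B3LYP-D3(BJ)/def2-SVP. With that settled, C6-N9 has made 89% of its change in bond order at the transition state, and C5-O4 has made 74% of its change in bond order. For the pair, on average the two forming bonds stand at 82% of their change in bond order. The two old double bonds appear as C6-O4 with a bond order of 1.04 and C5-N9 with a bond order of 1.01. Regarding the course of the path, the path runs in one stage, and along the path C5-O4 lags behind C6-N9. As to where the top sits along the path, the blind forecast that the transition state would be late holds: the saddle point is late.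

Charges, each beside its reactant value. O4 goes from a charge of -0.36 e on O4 at the reactant end of the path to a charge of -0.50 e on O4 at the transition state. C5 goes from a charge of 0.21 e on C5 at the reactant end of the path to a charge of 0.32 e on C5 at the transition state.

Energies are what remains. The convention: what follows is electronic energy at ωB97M-V/def2-TZVP on geometries from B3LYP-D3(BJ)/def2-SVP in the gas phase wherever nothing else is named, with each barrier counted from the minimum at the reactant end of the path. The cage itself lies at a reaction energy of 79.9 kcal/mol in electronic energy between the minima at the two ends of the path at ωB97M-V/def2-TZVP//B3LYP-D3(BJ)/def2-SVP in the gas phase. For the climb, two other functionals come in as a cross-check. One yields a barrier of 87.5 kcal/mol in electronic energy above the minimum at the reactant end of the path at B3LYP-D3(BJ)/def2-SVP in the gas phase. The other yields a barrier of 81.4 kcal/mol in electronic energy above the minimum at the reactant end of the path at M06-2X/def2-TZVP//B3LYP-D3(BJ)/def2-SVP in the gas phase. The reference value for these notes is a barrier of 83.0 kcal/mol in electronic energy above the minimum at the reactant end of the path at ωB97M-V/def2-TZVP//B3LYP-D3(BJ)/def2-SVP in the gas phase. The blind forecast of 72.0 kcal/mol for the barrier in electronic energy above the minimum at the reactant end of the path at ωB97M-V/def2-TZVP//B3LYP-D3(BJ)/def2-SVP in the gas phase came out 11.0 kcal/mol too low.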